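`C[B:5](C)[CH2:3]/[CH:9]=[CH:7]/Cc1ccccc1`

Let's begin with B5, and I want you to read everything off the drawing. In the reactant `C[B:5](C)[CH2:3]/[CH:9]=[CH:7]/Cc1ccccc1`, B5 carries two methyl groups and sits on C3, a methylene carbon. C3 is bonded to C9, and C9 is double-bonded to C7. C7 carries one hydrogen and a benzyl group. You now have the whole chain in view: boron, then the three carbons C3, C9 and C7, then the benzyl group at the other end.

Now take the step as drawn: `C[B:5](C)[CH2:3]/[CH:9]=[CH:7]/Cc1ccccc1>>C[B:5](C)[C@H:7](Cc1ccccc1)[CH:9]=[CH2:3]`. On the right, B5 sits on C7, and C7 still carries its benzyl group and one hydrogen. C9 is now double-bonded to C3, which has become a terminal methylene end. The two methyl groups stay on B5, and you count three carbons on B5 on each side of the arrow. The phenyl ring of the benzyl group looks the same on both sides. C7 is a stereocentre in the drawn product, with boron, hydrogen, the benzyl group and the new vinyl group around it.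

As drawn, from left to right, this step is a 1,3-borotropic shift of an allylboron compound.

Write the bond changes down for yourselves. B5-C7 forms. B5-C3 breaks. C3-C9 rises to a double bond. C9-C7 drops to a single bond.

Now you need the ground rules for the numbers. Barriers are counted from the minimum at the reactant end of the path; unless something else is named they are given in electronic energy, in the gas phase, at B3LYP-D3(BJ)/def2-SVP. Also, bond orders are Wiberg bond orders in the IAO basis and charges are IAO charges. The path has a single stage.

Put your eye on B5 and the two carbons C3 and C7. In the calculation, 1% into the stretch of the path in which the bonds change, the electronic energy at B3LYP-D3(BJ)/def2-SVP in the gas phase stands at 3.6 kcal/mol above the minimum at the reactant end of the path; B5-C7 is 2.70 Å long (bond order 0.12), B5-C3 is 1.59 Å long (0.94).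

Where does the transition state lie? The transition state comes at 67% of the stretch of the path in which the bonds change. Judged by how far the bond changes have come, the transition state is central.

How high does it stand? The climb comes out as a 15.2 kcal/mol barrier in electronic energy above the minimum at the reactant end of the path at B3LYP-D3(BJ)/def2-SVP in the gas phase. Beside it stands a 12.7 kcal/mol barrier in electronic energy above the minimum at the reactant end of the path at ωB97M-V/def2-TZVP//B3LYP-D3(BJ)/def2-SVP in the gas phase.

Now turn back to B5-C7 and B5-C3. In the computed path, 74% into the stretch of the path in which the bonds change, the electronic energy at B3LYP-D3(BJ)/def2-SVP in the gas phase stands at 14.3 kcal/mol above the minimum at the reactant end of the path; B5-C7 is 1.68 Å long (bond order 0.75), B5-C3 is 2.09 Å long (0.39).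

At 74% of that stretch the path is not yet at its end: the energy there lies 11.5 kcal/mol above the minimum at the product end of the path. The calculation gives a reaction energy in electronic energy between the minima at the two ends of the path at B3LYP-D3(BJ)/def2-SVP in the gas phase that comes to 2.8 kcal/mol.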